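What does the barrier of the step `CO/[CH:4]=[CH:3]/[CH2:8][B:1](OC)OC.FC[CH:6]=[O:9]>>CO[C@H:4]([CH:3]=[CH2:8])[C@H:6](CF)[O:9][B:1](OC)OC` come to at each of three levels of theory, and how far does it differ from one level to the next?

The ring of the reacting atoms at the saddle point has six members, B1, C8, C3, C4, C6 and O9, and its shape is a boat. As drawn, from left to right, this step is an allylboration of an aldehyde. C4, the carbon that bears the methoxy group, bonds to the aldehyde carbon C6, and C4-C6 forms. The aldehyde oxygen O9 bonds to the boron atom B1: B1-O9 forms, and C8-B1 breaks. In the carbon chain, C4-C3 drops to a single bond and C3-C8 rises to a double bond, which leaves C8 as a methylene end. O9-C6 drops to a single bond. In the product, C6 carries the fluoromethyl group and O9, and O9 sits on B1 with its two methoxy groups.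

The saddle point and the minima on both sides were optimised at B3LYP-D3(BJ)/def2-SVP in gas phase. Each other level is a single point on those geometries. Three questions stay open. What does going from the geometry's own level to each other level do to the barrier? How high is the barrier at each level? And what reaction energy does each level give for the step?

Throughout, energies are given in electronic energy at B3LYP-D3(BJ)/def2-SVP in the gas phase, unless something else is named, and a barrier is counted from the separated molecules. Beginning with the first single point, in electronic energy in the gas phase, the change from B3LYP-D3(BJ)/def2-SVP to B3LYP/6-31G(d)//B3LYP-D3(BJ)/def2-SVP raises the barrier, counted from the separated molecules, by 10.4 kcal/mol. With the second single point, in electronic energy in the gas phase, the change from B3LYP-D3(BJ)/def2-SVP to M06-2X/def2-TZVP//B3LYP-D3(BJ)/def2-SVP raises the barrier, counted from the separated molecules, by 7.3 kcal/mol.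

Now the heights themselves, in the same order. The calculation gives a barrier in electronic energy above the separated molecules at B3LYP-D3(BJ)/def2-SVP in the gas phase that comes to 4.6 kcal/mol. From the first single point comes a barrier in electronic energy above the separated molecules at B3LYP/6-31G(d)//B3LYP-D3(BJ)/def2-SVP in the gas phase that comes to 14.9 kcal/mol. From the second comes a barrier in electronic energy above the separated molecules at M06-2X/def2-TZVP//B3LYP-D3(BJ)/def2-SVP in the gas phase that comes to 11.9 kcal/mol.

The reaction energy takes the same order of levels. The step carries a reaction energy of -47.2 kcal/mol in electronic energy between the separate, relaxed molecules of the two sides at B3LYP-D3(BJ)/def2-SVP in the gas phase. The first single point assigns it a reaction energy of -39.6 kcal/mol in electronic energy between the separate, relaxed molecules of the two sides at B3LYP/6-31G(d)//B3LYP-D3(BJ)/def2-SVP in the gas phase. The second assigns it a reaction energy of -47.3 kcal/mol in electronic energy between the separate, relaxed molecules of the two sides at M06-2X/def2-TZVP//B3LYP-D3(BJ)/def2-SVP in the gas phase.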